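`[CH:2]#[N+:4][NH-:5].C[C:3](c1ccoc1)=[O:8]`

The ring of atoms in which the bonds change has five members at the saddle point, C2, N4, N5, C3 and O8, and they come from this reaction: `[CH:2]#[N+:4][NH-:5].C[C:3](c1ccoc1)=[O:8]>>C[C@:3]1(c2ccoc2)[NH:5][N:4]=[CH:2][O:8]1`. As drawn, from left to right, this step is a 1,3-dipolar cycloaddition of a nitrile imine to a carbonyl group.

Note to self on the left-hand molecule, `[CH:2]#[N+:4][NH-:5]`: a chain of three heavy atoms and nothing else. C2 is the carbon end, carries one hydrogen and is triple-bonded to N4. N4 stands in the middle, carries the formal plus charge and no hydrogen, and is singly bonded to N5. N5 is the nitrogen end and carries one hydrogen and the formal minus charge. Neither end has a substituent beyond its hydrogen.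

The other molecule, `C[C:3](=[O:8])c1ccoc1`, is a ketone. C3 is the carbonyl carbon, double-bonded to O8, and it carries two groups: a methyl group and a furan ring. The furan is attached through a ring carbon one atom removed from the ring oxygen, and none of its own bonds changes in this step.

Now the pairing of the ends. The carbon end of the chain meets the carbonyl oxygen: C2-O8 forms. The nitrogen end meets the carbonyl carbon: N5-C3 forms. Two bonds form and nothing breaks outright. In the same step, C2-N4 drops from a triple to a double bond and O8-C3 drops to a single bond. N4-N5 is drawn single on both sides.

The product, `C[C@:3]1(c2ccoc2)[NH:5][N:4]=[CH:2][O:8]1`, is neutral and has one new ring, closed by those two new bonds. C3 now bears four different groups, the methyl group, the furan ring, O8 and N5, and is drawn with one defined configuration; C2 and N5 each keep their hydrogen.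

Both barriers count from the separated molecules, at B3LYP-D3(BJ)/def2-SVP, with geometries and harmonic frequencies of that level, as ideal gases at 298.15 K and 1 atm each; in this class two molecules meet at the saddle point. The Gibbs free energy of activation is the electronic barrier plus the changes in zero-point energy and thermal enthalpy, plus the entropy term, which is minus the temperature times the change in entropy. In electronic energy 7.5 kcal/mol, in free energy 20.7 kcal/mol: this reaction's correction comes to +13.2 kcal/mol. The entropy term alone comes to +12.6 kcal/mol: at the saddle point two molecules move as one unit, and free motion has turned into vibration. In the 39 reactions counted for this class the median correction is +13.7 kcal/mol, four in five from +12.8 kcal/mol to +14.8 kcal/mol; here it lies inside that range. For a further reaction of the class: its electronic barrier plus 13.7 kcal/mol, margin 1.1 kcal/mol: enough in at least four of five counted reactions. Here: 7.5 kcal/mol plus 13.7 kcal/mol makes 21.2 kcal/mol, against 20.7 kcal/mol computed: 0.5 kcal/mol apart, inside the margin.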